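Let us read the groups off the board, starting from the whole reaction as drawn: `C[CH:5]=[N+:7]=[N-:6].COC(=O)C1=CC(=O)[CH:4]=[CH:2]C1=O>>COC(=O)C1=CC(=O)[C@@H:4]2[N:6]=[N:7][C@H:5](C)[C@@H:2]2C1=O`. On the left, C5 carries a methyl group and a hydrogen, and it is bonded to N7, which leads on to the terminal N6. In the ring partner, C2 and C4 share a double bond, and each of them sits next to a ring carbonyl group. The ester group stands on the other ring double bond. On the right, C5-C2 forms and N6-C4 forms, so a five-membered ring closes through C2, C4, N6, N7 and C5. C5-N7 drops to a single bond, and C2-C4 drops to a single bond.

As drawn, from left to right, this step is a 1,3-dipolar cycloaddition of a diazo compound to an alkene.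

Now, what might we expect before any numbers? The forecaster reasoned that the methyl group would make the diazo carbon more nucleophilic. It judged the C2-C4 double bond strongly electron-poor, with carbonyl groups at both ends and the ester group conjugated through the ring. From that match one would expect a small frontier gap and a low barrier that should stay above zero, since two centres must pyramidalize and the dipole must bend. For the overall energy, the forecaster reasoned that trading two pi bonds for two new single bonds would release a great deal. It expected the lost conjugation and the fused ring to trim that gain, and it judged the step clearly downhill.

Let us fix our terms: the level is ωB97M-V/def2-TZVP//B3LYP-D3(BJ)/def2-SVP in the gas phase and the energies are given in electronic energy, unless something else is named; a barrier is counted from the separated molecules. The calculation gives us a barrier of 3.3 kcal/mol in electronic energy above the separated molecules at ωB97M-V/def2-TZVP//B3LYP-D3(BJ)/def2-SVP in the gas phase. The blind forecast of 9.0 kcal/mol for the barrier in electronic energy above the separated molecules at ωB97M-V/def2-TZVP//B3LYP-D3(BJ)/def2-SVP in the gas phase lies 5.7 kcal/mol over the calculated value.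

Now we walk through the kinds of energy on the same saddle point. With zero-point energy included, we write a barrier of 5.1 kcal/mol in electronic energy with zero-point energy above the separated molecules at ωB97M-V/def2-TZVP//B3LYP-D3(BJ)/def2-SVP in the gas phase. Enthalpy comes next, with a barrier of 4.2 kcal/mol in enthalpy above the separated molecules at ωB97M-V/def2-TZVP//B3LYP-D3(BJ)/def2-SVP in the gas phase.

The next quantity is the one that enters the rate constant: the height of the saddle point once temperature and the motions open to the molecules are counted.

The harmonic treatment brings us to a barrier of 18.9 kcal/mol in free energy (harmonic, 1 atm) above the separated molecules at ωB97M-V/def2-TZVP//B3LYP-D3(BJ)/def2-SVP in the gas phase. Treating the low modes after Grimme, we have a barrier of 19.1 kcal/mol in free energy (low modes after Grimme, 1 atm) above the separated molecules at ωB97M-V/def2-TZVP//B3LYP-D3(BJ)/def2-SVP in the gas phase. On the molar standard state, the harmonic treatment gives a barrier of 17.0 kcal/mol in free energy (harmonic, 1 M) above the separated molecules at ωB97M-V/def2-TZVP//B3LYP-D3(BJ)/def2-SVP in the gas phase. Our last entry on this side of the board combines both choices, a barrier of 17.2 kcal/mol in free energy (low modes after Grimme, 1 M) above the separated molecules at ωB97M-V/def2-TZVP//B3LYP-D3(BJ)/def2-SVP in the gas phase.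

Where does the step lead? We first note a reaction energy of -16.8 kcal/mol in electronic energy between the minima at the two ends of the path at B3LYP-D3(BJ)/def2-SVP in the gas phase. The path ends with a reaction energy of -27.8 kcal/mol in electronic energy between the minima at the two ends of the path at ωB97M-V/def2-TZVP//B3LYP-D3(BJ)/def2-SVP in the gas phase. We also have a reaction energy of -35.7 kcal/mol in electronic energy between the separate, relaxed molecules of the two sides at ωB97M-V/def2-TZVP//B3LYP-D3(BJ)/def2-SVP in the gas phase. The blind forecast of -32.0 kcal/mol for the reaction energy in electronic energy between the separate, relaxed molecules of the two sides at ωB97M-V/def2-TZVP//B3LYP-D3(BJ)/def2-SVP in the gas phase lies 3.7 kcal/mol over the calculated value.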